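A: Start with the drawing, `C[C:8](=[O:9])[N:5](N)[O:7][CH3:2]`. N5 carries three things: an amino group, the acetyl carbon C8 with its carbonyl oxygen O9, and the oxygen O7, which bears the methyl carbon C2.

B: And the product?

A: `C/[C:8](=[O+:9]/[CH3:2])[N:5](N)[O-:7]`. The methyl carbon now sits on O9, which is drawn with a positive formal charge, and O7 stays on N5 with a negative one. Two bonds change in the drawing. C2-O7 breaks. C2-O9 forms.

B: Then C2, O7, N5, C8 and O9 make up the ring at the transition state, five atoms.

A: Yes. The forecaster reasoned that a methyl group would want its two oxygens on opposite sides during a transfer. It thought that a five-membered ring could not offer this, so the barrier should be pushed up.

B: What else did it weigh?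

A: The forecaster argued that a product with separated formal charges should lie above the neutral reactant when no surroundings help. From that it expected a late transition state. The forecaster thought that O9 would become a willing partner only as the charges develop, so it expected the breaking of C2-O7 to run ahead of the making of C2-O9. It still expected one saddle point and a path in one stage.

B: Before any figure, the conventions.

A: For the energies, what follows is electronic energy at B3LYP-D3(BJ)/def2-SVP in the gas phase wherever nothing else is named, with each barrier counted from the minimum at the reactant end of the path. For the bonds, charges are IAO charges and bond orders are Wiberg bond orders in the IAO basis.

B: Take a point in the middle of the stretch. Where does the methyl carbon stand between its two oxygens?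

A: The calculation gives this: at 51% of the stretch of the path in which the bonds change the electronic energy at B3LYP-D3(BJ)/def2-SVP in the gas phase is 58.7 kcal/mol above the minimum at the reactant end of the path, with C2-O9 at 2.10 Å (bond order 0.34), C2-O7 at 2.09 Å (0.51).

B: Where does the top of the path lie?

A: In the calculation the transition state lies at 57% of the stretch of the path in which the bonds change. On the position: the blind forecast that the transition state would be late does not hold: judged by how far the bond changes have come, the transition state is central.

B: How high is it?

A: The calculation gives a barrier in electronic energy above the minimum at the reactant end of the path at B3LYP-D3(BJ)/def2-SVP in the gas phase that comes to 59.5 kcal/mol. On the same geometry it gives a barrier in electronic energy above the minimum at the reactant end of the path at ωB97M-V/def2-TZVP//B3LYP-D3(BJ)/def2-SVP in the gas phase that comes to 62.9 kcal/mol.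

B: And the height against the forecast?

A: On the height: the blind forecast of 50.0 kcal/mol for the barrier in electronic energy above the minimum at the reactant end of the path at B3LYP-D3(BJ)/def2-SVP in the gas phase lies 9.5 kcal/mol under the calculated value.

B: Now the sequence of the two carbon-oxygen bonds.

A: The calculation locates both: C2-O7 is half changed at 52% of the stretch of the path in which the bonds change, and C2-O9 is half changed at 60% of that stretch. On the sequence: the blind forecast that C2-O7 would change before C2-O9 along the path has the numbers leaning for it: they put C2-O7 ahead, though not by enough on every measure for a firm call.

B: Is there any stop on the way?

A: On the shape of the path: the forecast that the path would run in one stage holds: the path runs in one stage.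

B: Then look at the product end of the stretch, at the methyl carbon and both oxygens again.

A: There the calculation shows that at 100% of the stretch of the path in which the bonds change the electronic energy at B3LYP-D3(BJ)/def2-SVP in the gas phase is 33.3 kcal/mol above the minimum at the reactant end of the path, with C2-O9 at 1.58 Å (bond order 0.86), C2-O7 at 2.38 Å (0.05).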